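What could the forecaster see, and what could it not? The forecaster saw the structures and the bonds that change. It saw no number of the calculation, and it knew no barrier, length or bond order. Start, then, from the drawing.

What stands on the page is `C[C@H](c1ccc(Br)cc1)[CH:2]=[O+:6][BH3-:5]>>C[C@H](c1ccc(Br)cc1)[CH2:2][O:6][BH2:5]`.

The step drawn here, read from left to right, is a hydride shift from boron to carbon in the Lewis adduct of a borane and a carbonyl compound.

Left of the arrow, C2 carries one hydrogen and a double bond to O6, O6 carries the formal positive charge, and B5 carries the formal negative charge and three hydrogens, H5 among them. C2 is attached to a carbon bearing a methyl group and a bromophenyl ring. Right of the arrow, the former H5 stands on C2 and both formal charges are gone. H5-C2 forms, B5-H5 breaks, and C2-O6 drops to a single bond.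

What can be reasoned from this alone? From the structures one would expect the formal positive charge on O6 to make C2 strongly electrophilic. The forecaster reasoned that B5-H5 was hydridic. It reasoned that the step should be strongly downhill, since a dative bond and a carbonyl double bond would give way to a neutral boron-oxygen single bond and a new carbon-hydrogen bond. The forecaster thought the cost would lie in compressing the angle at H5 and in partly breaking the carbonyl pi bond. The forecaster judged that so large a release of energy should push the transition state toward the reactant side. The transition state should then be early, with B5-H5 stretched only moderately and H5-C2 still long. It guessed one value for the barrier and one length for each of these two bonds.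

Now to the calculation, one question at a time. Is there one barrier to cross between the two ends, or several? The path runs in one stage, and its transition state has a single imaginary frequency of 235i cm-1. What moves in that mode? H5-C2 makes up 99% of the stretching of the two forming and breaking bonds in the imaginary mode, and B5-H5 makes up 1% of the stretching of the two forming and breaking bonds in the imaginary mode.

Next come the distances, bond by bond. The bond to be broken starts with B5-H5 at 1.22 Å at the reactant end of the path, and the optimised structure of the saddle has B5-H5 at 1.24 Å at the transition state. The forecast of 1.35 Å for B5-H5 is 0.11 Å longer than the calculated value. The new bond has to reach H5-C2 at 1.10 Å at the product end of the path, and the computed saddle has H5-C2 at 2.10 Å at the transition state. The forecast of 1.45 Å for H5-C2 is 0.65 Å shorter than the calculated value.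

A distance says where an atom stands. What has to be known next is how much bonding each contact carries. The bond orders are of Wiberg's kind, in the IAO basis and the charges are IAO charges, at B3LYP-D3(BJ)/def2-SVP. For the moving hydrogen, the calculation has H5-C2 with a bond order of 0.06 at the transition state and B5-H5 with a bond order of 0.88. Around O6, the same structure has C2-O6 with a bond order of 1.52 and B5-O6 with a bond order of 0.54.

What do the atoms at the two ends of the moving hydrogen carry? C2 has 0.28 e on C2 at the reactant end of the path and then 0.33 e on C2 at the transition state. B5 has -0.25 e on B5 at the reactant end of the path and then -0.20 e on B5 at the transition state.

How much of its whole change has each bond made at this point? H5-C2 has made 4% of its change in bond order, and B5-H5 has made 9% of its change in bond order. The two forming and breaking bonds have made 6% of their change in bond order on average, and the same structure has a synchronicity of 0.59 at the transition state. As to the place of this structure on the path, the blind forecast that the transition state would be early holds: this is an early transition state.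

That leaves the height of the step, and a height needs a convention. Barriers are counted from the reactant at its lowest located minimum; unless something else is named they are given in electronic energy, in the gas phase, at ωB97M-V/def2-TZVP//B3LYP-D3(BJ)/def2-SVP. How much energy separates the two sides? The calculation gives a reaction energy in electronic energy between the separate, relaxed molecules of the two sides at ωB97M-V/def2-TZVP//B3LYP-D3(BJ)/def2-SVP in the gas phase that comes to -38.9 kcal/mol.

What does a surrounding medium do to the climb? Going from the gas phase to the SMD (solvation model based on density) continuum model of toluene at B3LYP-D3(BJ)/def2-SVP, in electronic energy, raises the barrier, counted from the reactant at its lowest located minimum, by 1.5 kcal/mol. Going from the gas phase to the SMD (solvation model based on density) continuum model of acetonitrile at B3LYP-D3(BJ)/def2-SVP, in electronic energy, raises the barrier, counted from the reactant at its lowest located minimum, by 3.6 kcal/mol.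

And the height itself, method by method? With the saddle point and the minima on both sides kept as optimised at B3LYP-D3(BJ)/def2-SVP, the barrier in electronic energy above the reactant at its lowest located minimum in the gas phase comes to 16.3 kcal/mol at B3LYP-D3(BJ)/def2-SVP, 14.6 kcal/mol at M06-2X/def2-TZVP, 16.0 kcal/mol at ωB97X-D/def2-SVP, 14.8 kcal/mol at ωB97X-D/def2-TZVP and 14.6 kcal/mol at ωB97M-V/def2-TZVP. The blind forecast of 12.0 kcal/mol for the barrier in electronic energy above the reactant at its lowest located minimum at ωB97M-V/def2-TZVP//B3LYP-D3(BJ)/def2-SVP in the gas phase lies 2.6 kcal/mol under the calculated value.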